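`COC(=O)C[C:1]1=[N:6][C@@H:8](C)[CH2:7]1`

Notes to self: start with what hangs on the atoms that react. C1 carries a side chain: a methylene, then the ester group, a methyl ester, which puts the carbonyl carbon one atom away from C1. C8 carries a methyl group and one hydrogen, and it is a stereocentre as drawn. C7 is a ring methylene with two hydrogens. N6 is bonded to C1 and C8 and to nothing else.

The reaction as drawn, with labels on the reacting atoms: `COC(=O)C[C:1]1=[N:6][C@@H:8](C)[CH2:7]1>>COC(=O)C[C:1](/[N:6]=[CH:8]\C)=[CH2:7]`.

The step drawn here, read from left to right, is a four-electron ring opening of a 1-azetine.

Reactant, atom by atom. It has a four-membered ring of three carbons and one nitrogen, with one double bond in that ring. Going round: C1 is double-bonded to N6, N6 is singly bonded to C8, C8 is singly bonded to C7, and C7 is singly bonded back to C1.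

Product, atom by atom. It is an open chain with the same atoms, so the step is an isomerisation. C7 is now a terminal methylene, double-bonded to C1. C1 keeps the side chain with the ester group and is singly bonded to N6. N6 is double-bonded to C8. C8 keeps the methyl group and its one hydrogen, and in the product it is no longer a stereocentre.

What changes: one bond breaks, C7-C8, the ring bond that touches neither C1 nor N6. Three other bonds change order. C7-C1 rises to a double bond. N6-C8 rises to a double bond. C1-N6 drops to a single bond. Quick check over the four reacting atoms: the reactant has three single bonds and one double bond among them, and the product has one single bond and two double bonds, in the chain C7, C1, N6, C8.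

What stays: no hydrogen moves. C7 has two hydrogens at both ends and C8 has one at both ends. The methyl group stays on C8 and the side chain stays on C1. The ester group is outside the set of atoms that change bonds, and its link to that set is the methylene on C1.

How far a bond has come means the share that it has made of its change in Wiberg bond order between the path's two ends; energies are electronic, at B3LYP-D3(BJ)/def2-SVP, in the gas phase, counted from the minimum at the reactant end of the path. The step has a barrier of 37.9 kcal/mol and a reaction energy of -5.4 kcal/mol. The saddle point in numbers: C7-C8 2.16 Å (bond order 0.54). There the breaking bond has come 46% of its way; in its class, 284 steps computed alike, the median is 46% and eight of ten lie between 44% and 50%: this step lies inside that span. Up to a reaction energy of -6.2 kcal/mol, their median, these steps make up the more downhill half, with saddle points at a median of 45%; the other half at 47%: in this class the bonds have come less far at the saddle points of the more downhill steps; this step is of the less downhill half. Beside two other classes computed alike, from the most downhill on, each with its median reaction energy and the median of how far the bonds have come at its saddle points: a 1,3-dipolar cycloaddition of a sulfine (a thiocarbonyl oxide) to an alkyne, 405 steps: -57.5 kcal/mol, 30%; a rearrangement of an isocyanide to a nitrile, 195 steps: -19.3 kcal/mol, 61%; this step's class, 284 steps: -6.2 kcal/mol, 46%. On a next step of this step's class allow for 4 points to either side of the class's median: eight of ten or more of its steps lie within that; less far the more downhill that next step is. At the more reliable ωB97M-V/def2-TZVP the median reaction energy for the 1,3-dipolar cycloaddition of a sulfine to an alkyne would be about -50 kcal/mol in place of -57.5 kcal/mol.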